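`CC(=O)/[CH:6]=[N+:4](/C)[O-:2].COC(=O)CC[C:3]#[CH:5]`

Student: How does the five-membered ring here get built, and how high is the climb?

Tutor: Two bonds have to be made, C6-C3 and O2-C5, and no bond is drawn as broken outright, as this reaction lays out: `CC(=O)/[CH:6]=[N+:4](/C)[O-:2].COC(=O)CC[C:3]#[CH:5]>>COC(=O)CC[C:3]1=[CH:5][O:2][N:4](C)[C@@H:6]1C(C)=O`.

The step drawn here, read from left to right, is a 1,3-dipolar cycloaddition of a nitrone to an alkyne.

Let us read the structures slowly, one partner at a time. On the left, C6 carries a hydrogen and a carbonyl group with a methyl group on its far side, and C6 is double-bonded to N4. N4 carries a methyl group and a positive formal charge, and it is joined to O2, which bears the negative formal charge. In the other partner, C5 is the end of the triple bond and still has its hydrogen. C3 is the inner carbon of that triple bond, and it carries a chain of two methylene units that ends in the ester group.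

Now look at the right-hand side of the arrow. C6 is joined to C3 and O2 to C5, so the ring runs C3, C5, O2, N4, C6 and back to C3. C6-N4 drops to a single bond. C3-C5 is drawn triple on the left and double on the right. N4 and O2 carry no formal charge in the ring.

The transition state is s-trans: the carbonyl group on C6 has its oxygen on the side of its bond to C6 away from the double bond C6-N4.

For the energies, unless something else is named, barriers are counted from the complex of the two partners and given in electronic energy, in the gas phase, at B3LYP-D3(BJ)/def2-SVP. For the bonds, the bond orders are of Wiberg's kind, in the IAO basis and the charges are IAO charges. The path has a single stage.

Keep your eye on C6 and C3, and on O2 and C5. On the computed path, 24% of the way along the stretch of the path in which the bonds change, the electronic energy at B3LYP-D3(BJ)/def2-SVP in the gas phase lies 14.8 kcal/mol above the complex of the two partners; C6-C3 measures 2.49 Å (bond order 0.13), O2-C5 measures 2.20 Å (0.18).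

Where does the transition state lie? The transition state comes at 43% of the stretch of the path in which the bonds change.

How high does it stand? The calculation gives an 18.5 kcal/mol barrier at B3LYP-D3(BJ)/def2-SVP in the gas phase, in electronic energy, above the complex of the two partners. Beside it stands a 20.2 kcal/mol barrier at ωB97M-V/def2-TZVP//B3LYP-D3(BJ)/def2-SVP in the gas phase, in electronic energy, above the complex of the two partners.

Is this transition state early or late? Early or late is judged here by the bond orders: on average the two forming bonds have come 33% of their way at the transition state (early under 40%, late over 60%), which makes it early; the place on the way, in per cent of the stretch, is a second measure.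

Go back to the same four atoms, C6 and C3, O2 and C5, on the far side of the transition state. On the computed path, 51% of the way along the stretch of the path in which the bonds change, the electronic energy at B3LYP-D3(BJ)/def2-SVP in the gas phase lies 17.6 kcal/mol above the complex of the two partners; C6-C3 measures 2.17 Å (bond order 0.40), O2-C5 measures 1.91 Å (0.49).

The path goes on beyond the point at 51% of that stretch: the energy there is still 53.9 kcal/mol above the minimum at the product end of the path. The calculated step has a -36.3 kcal/mol reaction energy at B3LYP-D3(BJ)/def2-SVP in the gas phase, in electronic energy, between the minima at the two ends of the path.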